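Here is the step on the board, as drawn: `Fc1ccccc1[CH2:8][OH:9].CC/[CH:6]=[N:2]/C>>Fc1ccccc1[CH:8]=[O:9].CC[CH2:6][NH:2]C`. As drawn, from left to right, this step is an uncatalysed transfer of two hydrogens from an alcohol to an imine.

Which bonds have to be made and which broken? H8-C6 and H9-N2 form, H8-C8 and O9-H9 break. What do you have on the left? One molecule is a benzene ring with a fluorine atom on one ring carbon; on the neighbouring ring carbon stands C8, which bears two hydrogens, H8 among them, and the hydroxyl oxygen O9, and O9 bears H9. The other molecule is the imine: C6 is double-bonded to N2, C6 bears an ethyl group and one hydrogen, and N2 bears a methyl group. Where do the two hydrogens end up? H8 passes from C8 to C6, and H9 passes from O9 to N2, each from one molecule to the other. What do you have on the right? C8-O9 rises to a double bond. The fluorinated molecule is now an aldehyde, with C8 bearing the ring and one hydrogen. C6-N2 drops to a single bond. The other molecule is now an amine: C6 bears the ethyl group, two hydrogens and N2, and N2 bears the methyl group, the former H9 and C6.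

By reaction energy is meant the difference between the separate, relaxed molecules of the two sides; both levels are run on one set of geometries, from B3LYP-D3(BJ)/def2-SVP; the energies are electronic, in the gas phase. From B3LYP-D3(BJ)/def2-SVP to B3LYP-D3(BJ)/def2-TZVP this step's reaction energy goes from -7.3 kcal/mol to -5.5 kcal/mol: a shift of +1.8 kcal/mol. Among the 188 steps counted for this class, the median shift is +2.1 kcal/mol, with eight of ten between +1.2 kcal/mol and +3.2 kcal/mol; this step, not one of those counted, lies inside that span. For a further step in this class, the class's rule gives that step's reaction energy at B3LYP-D3(BJ)/def2-TZVP as the one at B3LYP-D3(BJ)/def2-SVP plus 2.1 kcal/mol, with a margin of 1.1 kcal/mol, as far as that span reaches from the median; it is the shift's spread that the margin measures: how near either level comes to the true value is another matter; in this class the margin exceeds half of the median shift (1.1 kcal/mol against 2.1 kcal/mol): eight of ten counted steps shift the same way, by anything from +1.2 kcal/mol to +3.2 kcal/mol, so the rule gives the direction rather than the size. For this step the rule yields -7.3 kcal/mol plus 2.1 kcal/mol, that is -5.2 kcal/mol, where B3LYP-D3(BJ)/def2-TZVP gives -5.5 kcal/mol; the difference, 0.3 kcal/mol, is inside the margin; without the median shift the two values lie 1.8 kcal/mol apart.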